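What the forecaster could see was the drawn reaction, `C/[N:2]=[CH:6]/[O:5][C:3](=O)c1c(F)c(F)c(F)c(F)c1F>>C[N:2]([CH:6]=[O:5])[C:3](=O)c1c(F)c(F)c(F)c(F)c1F`, together with the bonds that change, the level and the medium; what it could not see was any number of the calculation. As drawn, from left to right, this step is a Mumm rearrangement.

In the reactant, N2 carries a methyl group and a double bond to C6, and C6 carries a hydrogen and O5. O5 is joined to the acyl carbon C3, which bears a carbonyl oxygen and a benzene ring with five fluorine atoms. Reading the two sides against each other, N2-C3 forms and O5-C3 breaks. The acyl group thereby moves from oxygen to nitrogen. C6-O5 rises to a double bond and C6-N2 drops to a single bond. N2 and O5 are linked through C6 alone, and in the product N2 has three carbon neighbours.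

From these structures, the forecaster reasoned that the move would be one concerted shift. It thought that the nitrogen lone pair would attack C3 as O5-C3 broke. The forecaster argued that a shift across so short a link would carry a real cost in energy. It also reasoned that the pentafluorophenyl ring would pull electron density from C3 and make that carbon an easy target. Departure of O5 was thought to be easy too, since the leaving fragment would be stabilised as a carbonyl. The forecaster concluded that the barrier should come from the balance of that cost against those two aids. It reasoned that a product with two carbonyl groups on nitrogen would be considerably more stable than the reactant. The transition state should then lie toward neither end, with bond formation and cleavage roughly balanced. The forecaster expected the breaking O5-C3 bond to be stretched somewhat less than the forming N2-C3 bond because nitrogen would be the larger and softer partner.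

The computed path can now be read item by item. As the frame for every energy below, the level is ωB97M-V/def2-TZVP//B3LYP-D3(BJ)/def2-SVP in the gas phase and the energies are given in electronic energy, unless something else is named; a barrier is counted from the minimum at the reactant end of the path. The energy balance of the whole step opens the account, with a reaction energy in electronic energy between the minima at the two ends of the path at ωB97M-V/def2-TZVP//B3LYP-D3(BJ)/def2-SVP in the gas phase that comes to -18.5 kcal/mol. The next question is how high the step climbs. Keeping the structures of the saddle point and of the minima on both sides as B3LYP-D3(BJ)/def2-SVP gave them, the barrier in electronic energy above the minimum at the reactant end of the path in the gas phase is 21.0 kcal/mol at B3LYP-D3(BJ)/def2-SVP, 21.2 kcal/mol at B3LYP-D3(BJ)/def2-TZVP, 24.7 kcal/mol at M06-2X/def2-TZVP, 21.6 kcal/mol at ωB97X-D/6-311+G(d,p) and 22.2 kcal/mol at ωB97M-V/def2-TZVP. The blind forecast of 27.0 kcal/mol for the barrier in electronic energy above the minimum at the reactant end of the path at ωB97M-V/def2-TZVP//B3LYP-D3(BJ)/def2-SVP in the gas phase lies 4.8 kcal/mol over the calculated value.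

The geometry of the saddle point comes next, one bond at a time. On the nitrogen side, the path ends with an N2-C3 distance of 1.40 Å at the product end of the path and passes through an N2-C3 distance of 1.87 Å at the transition state. The forecast of 1.95 Å for N2-C3 is 0.08 Å longer than the calculated value and counts as a hit. On the oxygen side, the path starts from an O5-C3 distance of 1.38 Å at the reactant end of the path and passes through an O5-C3 distance of 1.73 Å at the transition state. The forecast of 1.85 Å for O5-C3 is 0.12 Å longer than the calculated value and counts as a hit.

For how far each bond has come, the bond orders are of Wiberg's kind, in the IAO basis and the charges are IAO charges, at B3LYP-D3(BJ)/def2-SVP. Around C6, the calculation has a C6-O5 bond order of 1.30 at the transition state and a C6-N2 bond order of 1.60. The bonds to C3 show an N2-C3 bond order of 0.45 and an O5-C3 bond order of 0.51. N2-C3 has made 40% of its change in bond order, and O5-C3 has made 49% of its change in bond order. The two forming and breaking bonds have made 45% of their change in bond order on average. As to the character of the saddle point, the blind forecast that the transition state would be central holds: this is a central transition state.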